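At the reactant end of the path no bond joins the two partners, and the case under discussion is `CC(=O)[CH:5]=[N+:9]=[N-:6].Fc1ccc(C[C:4]#[CH:1])cc1>>CC(=O)[C@H:5]1[N:9]=[N:6][C:4](Cc2ccc(F)cc2)=[CH:1]1`.

The step drawn here, read from left to right, is a 1,3-dipolar cycloaddition of a diazo compound to an alkyne.

The diazo compound `CC(=O)[CH:5]=[N+:9]=[N-:6]` carries its diazo unit on C5, which also bears one hydrogen and an acetyl group. C5 is drawn double to N9 and N9 double to N6, with the formal positive charge on N9 and the formal negative charge on N6. The alkyne `[CH:1]#[C:4]Cc1ccc(F)cc1` ends in C1, which bears one hydrogen, and its triple bond C1-C4 links that terminus to C4, which carries the fluorobenzyl group.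

The drawn product closes a five-membered ring of C5, N9, N6, C4 and C1. Two bonds form: C5-C1 joins the diazo carbon to the alkyne carbon that bears hydrogen, and N6-C4 joins the terminal nitrogen to the alkyne carbon that bears the fluorobenzyl group. C5-N9, drawn double in the diazo compound, drops to a single bond in the ring. C1-C4, drawn triple in the alkyne, is drawn double in the ring. N9-N6 is drawn double on both sides of the arrow. In the ring C5 keeps its hydrogen and its acetyl group, and N9 and N6 carry no formal charges. The drawing gives neither the height of the path nor the place of its transition state.

What follows is electronic energy at B3LYP-D3(BJ)/def2-SVP in the gas phase, with each barrier counted from the complex of the two partners, wherever nothing else is named. The bond orders are of Wiberg's kind, in the IAO basis.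

The atoms to look at on the climb are C5 and C1 on one side, N6 and C4 on the other: the point at 26% of the stretch of the path in which the bonds change has an electronic energy at B3LYP-D3(BJ)/def2-SVP in the gas phase of 20.7 kcal/mol above the complex of the two partners, with 2.28 Å for C5-C1 (bond order 0.24), 2.33 Å for N6-C4 (0.21).

Where does the transition state lie? 32% of the stretch of the path in which the bonds change lies before the transition state.

How far have the two forming bonds come at that saddle point? At the transition state the two forming bonds stand, on average, at 28% of their change in bond order; under 40% counts as early and over 60% as late, so it is early; the per cent of the stretch measures something else, the place on the way.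

There the reacting atoms form a ring of five atoms, and the carbonyl group on C5 is s-trans.

How high does the transition state stand? The climb comes out as a barrier of 21.4 kcal/mol above the complex of the two partners, in electronic energy at B3LYP-D3(BJ)/def2-SVP in the gas phase. Beside it stands a barrier of 23.5 kcal/mol above the complex of the two partners, in electronic energy at ωB97M-V/def2-TZVP//B3LYP-D3(BJ)/def2-SVP in the gas phase.

Then the atom pairs C5 with C1 and N6 with C4 are the ones to read once again: the point at 98% of the stretch of the path in which the bonds change has an electronic energy at B3LYP-D3(BJ)/def2-SVP in the gas phase of 33.9 kcal/mol below the complex of the two partners, with 1.53 Å for C5-C1 (bond order 0.99), 1.56 Å for N6-C4 (0.99).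

The point at 98% of that stretch is not the path's end: its energy stands 6.6 kcal/mol above the minimum at the product end of the path. Across the step, the calculation finds a -40.5 kcal/mol reaction energy between the minima at the two ends of the path, in electronic energy at B3LYP-D3(BJ)/def2-SVP in the gas phase.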